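`Br[c:8]1[cH:6][cH:1]o[cH:3]1.CO/[CH:9]=[CH:2]/[N+](=O)[O-]`

Look at what you have on the board. In both reactions one partner is `Br[c:8]1[cH:6][cH:1]o[cH:3]1`, with the bromine on C8 and the ring oxygen between C1 and C3. The other partner is an alkene with a nitro group on C2. What differs? Only the group on C9: methoxy in `CO/[CH:9]=[CH:2]/[N+](=O)[O-]`, trifluoromethyl in `O=[N+]([O-])/[CH:2]=[CH:9]/C(F)(F)F`. Which bonds have to form? C1-C9 and C3-C2. In both members the reacting atoms form a ring of six atoms, and the transition state is endo. The varied group sits on an atom that gains a bond, right next to C2.

What would you guess from the drawings alone? The forecaster reasoned that the oxygen lone pair of the methoxy group would push electron density into the alkene. It argued that this push-pull stabilisation would be lost on the way to the transition state and that the alkene would be a weaker acceptor. The forecaster expected the trifluoromethyl group to do the opposite, making C2 and C9 more electrophilic with no such stabilisation to lose. The forecaster concluded that the trifluoromethyl member would have the lower barrier, and it guessed a definite size for the gap.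

Unless something else is named, an energy here is an electronic energy at ωB97M-V/def2-TZVP on geometries from B3LYP-D3(BJ)/def2-SVP in the gas phase, and a barrier is counted from the separated molecules. On the order of the two members, the blind forecast that the trifluoromethyl member would have the lower barrier holds: the barrier in electronic energy above the separated molecules at ωB97M-V/def2-TZVP//B3LYP-D3(BJ)/def2-SVP in the gas phase for the methoxy member, 24.2 kcal/mol, is higher than that for the trifluoromethyl member, 12.1 kcal/mol. The blind forecast of 5.0 kcal/mol for the gap by which the trifluoromethyl member would lie below the other, both barriers taken in electronic energy above the separated molecules at ωB97M-V/def2-TZVP//B3LYP-D3(BJ)/def2-SVP in the gas phase, came out 7.1 kcal/mol too small. Counted in the calculation as one difference, the barrier in electronic energy above the separated molecules at ωB97M-V/def2-TZVP//B3LYP-D3(BJ)/def2-SVP in the gas phase of the methoxy member lies 12.1 kcal/mol above that of the trifluoromethyl member.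

Now, what do you find at the two transition states? The varied group sits on C9. Start with C1-C9, the new bond at that very atom. In the optimised structures, C1-C9 at the transition state of the trifluoromethyl member, 2.04 Å, is longer than that bond at the transition state of the methoxy member, 1.91 Å. Inside each member you can set the two new bonds against each other. C1-C9 at the transition state of the methoxy member, 1.91 Å, is shorter than C3-C2, 2.26 Å. C1-C9 at the transition state of the trifluoromethyl member, 2.04 Å, is shorter than C3-C2, 2.24 Å.

Charges come in next, and you need a word on what they mean: the bond orders are of Wiberg's kind, in the IAO basis and the charges are IAO charges, at B3LYP-D3(BJ)/def2-SVP. The two members are about the same in the C3-C2 distance, the charge on C1 and the charge on C3, all at the transition state. Your attention belongs on the two alkene carbons. Look at C9 itself: the charge on C9 at the transition state of the methoxy member, 0.07 e, is more positive than that at the transition state of the trifluoromethyl member, -0.20 e. At its neighbour C2, the charge on C2 at the transition state of the methoxy member, -0.19 e, is more negative than that at the transition state of the trifluoromethyl member, -0.13 e.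

How far along the path does each saddle point sit? The transition state is central in both members. And where does the step end? The reaction energy in electronic energy between the separate, relaxed molecules of the two sides at ωB97M-V/def2-TZVP//B3LYP-D3(BJ)/def2-SVP in the gas phase for the methoxy member, -11.2 kcal/mol, is higher than that for the trifluoromethyl member, -22.1 kcal/mol. Now set a second pair of barriers beside the first: the barrier in electronic energy above the separated molecules at B3LYP-D3(BJ)/def2-SVP in the gas phase for the methoxy member, 20.5 kcal/mol, is higher than that for the trifluoromethyl member, 7.8 kcal/mol.

Does the C1-C9 distance at the transition state go along with the barrier here?

In this pair the lower barrier in electronic energy above the separated molecules at ωB97M-V/def2-TZVP//B3LYP-D3(BJ)/def2-SVP in the gas phase goes with the longer C1-C9 distance at the transition state.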